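The reaction as drawn: `C[Si](C)(C)O[C@H:1]1[CH2:5][C:7](=O)[CH2:8]1>>C[Si](C)(C)O[CH:1]=[CH2:8].O=[C:7]=[CH2:5]`. The left-hand molecule is a four-membered ring of carbon atoms. C1 carries one hydrogen and an oxygen, and that oxygen links on to a silicon with three methyl groups, so C1 is the ring carbon with the trimethylsilyloxy group. C7, across the ring from C1, is the ketone carbon. C5 and C8 are the two methylene carbons, and as drawn they are the same kind of atom: each has the ketone carbon on one side and C1 on the other.

The right-hand side holds two molecules. In `[CH2:8]=[CH:1]O[Si](C)(C)C` the trimethylsilyloxy group stays on C1, and C1 and C8 share a double bond. In `[CH2:5]=[C:7]=O` the ketone oxygen stays on C7, and C5 and C7 share a double bond.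

The step drawn here, read from left to right, is a [2+2] cycloreversion of a cyclobutanone to a ketene and an alkene.

To get from left to right, the ring has to come apart in two places. From C5 the bond to C1 is lost, and from C8 the bond to C7 is lost. So C5-C1 and C8-C7 break, and they stand opposite each other in the ring. The other two ring bonds stay, and C5-C7 and C1-C8 each rise to a double bond. Each of the two small molecules takes two of the ring carbons with it.

That leaves plain questions for anyone holding this drawing. How high is the top of the climb? Where on the path does that top lie? Do C5-C1 and C8-C7 change together, or one after the other? And how do the two ends of the path compare in energy?

For the numbers, what follows is electronic energy at B3LYP-D3(BJ)/def2-SVP in the gas phase wherever nothing else is named, with each barrier counted from the minimum at the reactant end of the path. Likewise, by bond order is meant the Wiberg bond order in the IAO basis, by charge the IAO charge.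

Keep your eye on the two bonds that break, the one at C1 and the one at C7. At 26% of the stretch of the path in which the bonds change the electronic energy at B3LYP-D3(BJ)/def2-SVP in the gas phase is 31.7 kcal/mol above the minimum at the reactant end of the path, with C5-C1 at 2.19 Å (bond order 0.61), C8-C7 at 1.55 Å (0.90).

The next place to look is the top of the climb. For that top the calculation gives a 38.6 kcal/mol barrier in electronic energy above the minimum at the reactant end of the path at B3LYP-D3(BJ)/def2-SVP in the gas phase, set beside a 44.8 kcal/mol barrier in electronic energy above the minimum at the reactant end of the path at ωB97M-V/def2-TZVP//B3LYP-D3(BJ)/def2-SVP in the gas phase.

Where does the top sit on the way across? The transition state lies at 55% of the stretch of the path in which the bonds change. Judged by how far the bond changes have come, the transition state is central.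

Now the sequence of the two breaking bonds. Along the path C8-C7 lags behind C5-C1. C5-C1 reaches half of its change at 36% of the stretch of the path in which the bonds change, and C8-C7 reaches half of its change at 68% of that stretch. The path runs in one stage.

Past the top, the same two bonds are the ones to look at, now with the ring coming apart into its two molecules. At 97% of the stretch of the path in which the bonds change the electronic energy at B3LYP-D3(BJ)/def2-SVP in the gas phase is 26.5 kcal/mol above the minimum at the reactant end of the path, with C5-C1 at 2.96 Å (bond order 0.01), C8-C7 at 2.40 Å (0.11). At 97% of that stretch the path is not yet at its end: the energy there lies 7.8 kcal/mol above the minimum at the product end of the path. The step as a whole carries a reaction energy of 18.7 kcal/mol in electronic energy between the minima at the two ends of the path at B3LYP-D3(BJ)/def2-SVP in the gas phase.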